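Take the step as drawn, `CC[C@:8]1(c2ccc(Br)cc2)[CH2:1][C:2](=O)[O:9]1>>CC[C:8](c1ccc(Br)cc1)=[O:9].O=[C:2]=[CH2:1]`: the bonds that have to break are C1-C8 and O9-C2, and no bond forms between atoms that start out unbonded. The reactant `CC[C@:8]1(c2ccc(Br)cc2)[CH2:1][C:2](=O)[O:9]1` is a four-membered ring. C8 carries an ethyl group and a bromophenyl group, C1 is a methylene carbon, and C2 is the carbonyl carbon. Two other bonds in that ring are single as drawn. C1-C2 rises to a double bond in `C=C=O`. C8-O9 rises to a double bond in `CCC(=O)c1ccc(Br)cc1`.

The step drawn here, read from left to right, is a [2+2] cycloreversion of a beta-lactone to a ketene and a carbonyl compound.

Anyone planning around this ring wants one figure for the barrier, yet a single saddle point can carry several correct figures. How high is the saddle point here? From which point on the path is the height counted? What becomes of the figure when the same structures go to other levels of theory, or into a solvent continuum?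

For the energies, the level is ωB97M-V/def2-TZVP//B3LYP-D3(BJ)/def2-SVP in the gas phase and the energies are given in electronic energy, unless something else is named; a barrier is counted from the reactant at its lowest located minimum. On that footing the calculation assigns the step a 54.9 kcal/mol barrier in electronic energy above the reactant at its lowest located minimum at ωB97M-V/def2-TZVP//B3LYP-D3(BJ)/def2-SVP in the gas phase.

The starting point is the next thing to check. The minimum at the reactant end of the path is a starting point of its own. That zero gives a 54.8 kcal/mol barrier in electronic energy above the minimum at the reactant end of the path at ωB97M-V/def2-TZVP//B3LYP-D3(BJ)/def2-SVP in the gas phase.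

Now the level of theory, with the structures left untouched. With the saddle point and the minima on both sides kept as optimised at B3LYP-D3(BJ)/def2-SVP, the barrier in electronic energy above the reactant at its lowest located minimum in the gas phase comes to 47.9 kcal/mol at B3LYP-D3(BJ)/def2-SVP, 48.3 kcal/mol at B3LYP/6-31G(d), 58.2 kcal/mol at ωB97X-D/def2-SVP and 54.9 kcal/mol at ωB97M-V/def2-TZVP. In electronic energy in the gas phase, the change from B3LYP-D3(BJ)/def2-SVP to B3LYP/6-31G(d)//B3LYP-D3(BJ)/def2-SVP moves the barrier, counted from the reactant at its lowest located minimum, by 0.4 kcal/mol, which counts as about the same. In turn, in electronic energy in the gas phase, the change from B3LYP-D3(BJ)/def2-SVP to ωB97X-D/def2-SVP//B3LYP-D3(BJ)/def2-SVP raises the barrier, counted from the reactant at its lowest located minimum, by 10.3 kcal/mol.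

And what does a solvent continuum do to the figure? Going from the gas phase to a conductor-like polarizable continuum model of acetonitrile at B3LYP-D3(BJ)/def2-SVP, in electronic energy, moves the barrier, counted from the reactant at its lowest located minimum, by 0.1 kcal/mol, which counts as about the same; going from the gas phase to the SMD (solvation model based on density) continuum model of acetonitrile at B3LYP-D3(BJ)/def2-SVP, in electronic energy, moves the barrier, counted from the reactant at its lowest located minimum, by 0.4 kcal/mol, which counts as about the same. Going from the gas phase to a conductor-like polarizable continuum model of toluene at B3LYP-D3(BJ)/def2-SVP, in electronic energy, moves the barrier, counted from the reactant at its lowest located minimum, by 0.0 kcal/mol, which counts as about the same; going from the gas phase to the SMD (solvation model based on density) continuum model of toluene at B3LYP-D3(BJ)/def2-SVP, in electronic energy, moves the barrier, counted from the reactant at its lowest located minimum, by 0.5 kcal/mol, which counts as about the same.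

That leaves the question of where the step leads. The step has a reaction energy in electronic energy between the minima at the two ends of the path at B3LYP-D3(BJ)/def2-SVP in the gas phase that comes to 21.2 kcal/mol. It also has a reaction energy in electronic energy between the minima at the two ends of the path at ωB97M-V/def2-TZVP//B3LYP-D3(BJ)/def2-SVP in the gas phase that comes to 24.4 kcal/mol.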